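`C/[N:8]=[CH:3]/[CH:7]=[C:2](/C)[O:5][C:4](C)=O>>C[N:8](/[CH:3]=[CH:7]\[C:2](C)=[O:5])[C:4](C)=O`

`CCC[C:3](/[CH:7]=[C:2](/C)[O:5][C:4](C)=O)=[N:8]\C>>CCC/[C:3](=[CH:7]/[C:2](C)=[O:5])[N:8](C)[C:4](C)=O`

The two reactions drawn here belong to one class: read from left to right, each is a 1,5-shift of an acyl group from oxygen to nitrogen.

The hydrogen member and the propyl member share the same working parts. Each starting molecule is an open chain: N8 carries a methyl group and is double-bonded to C3, C3 is joined to C7, C7 is double-bonded to C2, and C2 carries a methyl group and the oxygen O5. O5 holds an acetyl group through its carbonyl carbon, C4. In one step, N8-C4 forms and O5-C4 breaks. Along the chain, C3-C7 rises to a double bond, C2-O5 rises to a double bond, N8-C3 drops to a single bond and C7-C2 drops to a single bond.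

One group differs, and it sits on C3: a hydrogen atom in the hydrogen member, a propyl group in the propyl member. C3 is an end of neither the bond that forms nor the bond that breaks; it is the direct neighbour of N8, the atom that takes up C4.

Each product is a methyl ketone at C2, with O5 as its carbonyl oxygen, joined through C7 and C3 to an amide nitrogen. N8 there bears the methyl group, the acetyl group and C3.

A gap is called only where it is larger than 1.0 kcal/mol; for either member a barrier is the height above the reactant at its lowest located minimum; one set of geometries, from B3LYP-D3(BJ)/def2-SVP, serves both kinds of energy, and the harmonic frequencies come from there too; every barrier below is computed at B3LYP-D3(BJ)/def2-SVP in the gas phase; the zero-point-corrected energy is the electronic energy plus the zero-point energy of the harmonic vibrations.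

In electronic energy, the hydrogen member has a barrier of 8.2 kcal/mol and the propyl member one of 5.9 kcal/mol; the propyl member's is the lower by 2.3 kcal/mol.

The hydrogen member comes to a barrier of 8.2 kcal/mol in the zero-point-corrected energy, the propyl member to one of 6.1 kcal/mol, a gap of 2.1 kcal/mol with the propyl member as the lower.

With the change of the kind of energy the hydrogen member's barrier moves by 0.0 kcal/mol and the propyl member's by +0.2 kcal/mol; taken as the propyl member's barrier less the hydrogen member's, the gap is -2.3 kcal/mol in electronic energy and -2.1 kcal/mol in the zero-point-corrected energy, a move of 0.2 kcal/mol.

With 171 pairs of 150 reactions of this class counted, by size, the median move is 0.2 kcal/mol for a barrier and 0.1 kcal/mol for a gap, and eight gaps of ten move by 0.3 kcal/mol or less; 104 of the pairs have a gap that is called in electronic energy: in the zero-point-corrected energy the order is kept in 100 of these, turned round in none and too close to call in 4; this pair is among those counted.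

Where a further pair of the class comes in, carry the gap over from electronic energy to the zero-point-corrected energy unchanged and allow 0.3 kcal/mol, which covers eight cases of ten; against a gap's 0.1 kcal/mol, a barrier's own median move is 0.2 kcal/mol: twice as much or more; what is counted is what the change of the kind of energy does to a pair's gap, not the error of the harmonic treatment.

Worked on this pair: a move of 0.2 kcal/mol, within the allowance of 0.3 kcal/mol; the order of the two holds, with the propyl member the lower in electronic energy as in the zero-point-corrected energy.

How often such an estimate holds was counted on some computed cases of the class; for further cases it may hold less often.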